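Both reactions join an azide to the same terminal alkyne, `[CH:7]#[C:1]c1ccccc1F`, whose inner carbon C1 carries a fluorophenyl ring and whose terminal carbon C7 carries hydrogen. One azide is `C=C[N:4]=[N+:5]=[N-:8]`, with a vinyl group on N4; the other is `COC[N:4]=[N+:5]=[N-:8]`, with a methoxymethyl group on N4. With labels, the vinyl member is drawn as `C=C[N:4]=[N+:5]=[N-:8].Fc1ccccc1[C:1]#[CH:7]>>C=C[n:4]1[n:5][n:8][c:1](-c2ccccc2F)[cH:7]1`. In each azide the chain runs N4, N5, N8, and the varied group sits directly on N4, an atom that gains a bond. N4-C7 forms, and N8-C1 forms in the same step. The products, `C=Cn1cc(-c2ccccc2F)nn1` and `COCn1cc(-c2ccccc2F)nn1`, each contain a five-membered ring with three nitrogen atoms in a row.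

The forecaster reasoned that the methoxymethyl group would act on the azide mainly by induction through its saturated carbon. That group would contribute no conjugation. The vinyl group should conjugate directly with the azide pi system and extend it. The forecaster expected this to compress the frontier gap of the azide and improve overlap with the alkyne. Some of that conjugation should be lost as N4 pyramidalizes toward C7, and it would also stabilize the reactant. The forecaster concluded that the vinyl azide would have the lower barrier despite these offsets. It guessed a definite gap between the two barriers.

Unless something else is named, barriers are counted from the separated molecules and given in electronic energy, in the gas phase, at ωB97M-V/def2-TZVP//B3LYP-D3(BJ)/def2-SVP. The blind forecast that the vinyl member would have the lower barrier does not hold: the barrier in electronic energy above the separated molecules at ωB97M-V/def2-TZVP//B3LYP-D3(BJ)/def2-SVP in the gas phase for the methoxymethyl member, 19.6 kcal/mol, is lower than that for the vinyl member, 21.5 kcal/mol. On the size of the gap, the blind forecast of 1.5 kcal/mol for the gap by which the vinyl member would lie below the other, both barriers taken in electronic energy above the separated molecules at ωB97M-V/def2-TZVP//B3LYP-D3(BJ)/def2-SVP in the gas phase, came out 3.4 kcal/mol too large. Computed directly, the barrier in electronic energy above the separated molecules at ωB97M-V/def2-TZVP//B3LYP-D3(BJ)/def2-SVP in the gas phase of the methoxymethyl member lies 1.9 kcal/mol below that of the vinyl member.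

Charges are IAO charges and bond orders are Wiberg bond orders in the IAO basis, at B3LYP-D3(BJ)/def2-SVP. The atom that carries the change comes first: the charge on N4 at the transition state of the methoxymethyl member, -0.21 e, is more negative than that at the transition state of the vinyl member, -0.16 e. For the two forming bonds in the vinyl member, N4-C7 and N8-C1 are about equally far along at the transition state of the vinyl member. The synchronicity describes how evenly the two bonds change in each member: the synchronicity at the transition state of the methoxymethyl member, 0.84, is smaller than that at the transition state of the vinyl member, 0.91. The two members are about the same in the mean share of their change in bond order that the two forming bonds have made, the charge on N8, the charge on C7 and the charge on C1, all at the transition state. As for the place of the saddle point on the path, the transition state is early in both members. At the end of the step, the reaction energy in electronic energy between the separate, relaxed molecules of the two sides at ωB97M-V/def2-TZVP//B3LYP-D3(BJ)/def2-SVP in the gas phase for the vinyl member, -75.0 kcal/mol, is higher than that for the methoxymethyl member, -77.0 kcal/mol. A second pair of barriers stands beside these: the barrier in electronic energy above the separated molecules at B3LYP-D3(BJ)/def2-SVP in the gas phase for the vinyl member, 15.5 kcal/mol, is higher than that for the methoxymethyl member, 13.8 kcal/mol.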